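`C[N-:7][N+:1]#[C:9]c1ccc(F)cc1.N#C[C:6]#[CH:8]`

Bonds to make: C9-C8 and N7-C6, both new in `C[N-:7][N+:1]#[C:9]c1ccc(F)cc1.N#C[C:6]#[CH:8]>>C[n:7]1[n:1][c:9](-c2ccc(F)cc2)[cH:8][c:6]1C#N`. Nothing breaks outright here; the other three bonds on my list change in bond order. C9-N1 is a triple bond as drawn on the left and a ring bond in the product. C8-C6 is also a triple bond as drawn on the left and a ring bond in the product. N1-N7 is a single line on the left, between two formally charged nitrogens, and a ring bond in the product.

Now the two molecules, atom by atom. The left-hand one is a three-atom chain. N7 carries the methyl group and the formal negative charge, N1 in the middle carries the formal positive charge, and C9 is triple-bonded to N1 and carries the para-fluorophenyl ring. The other one is a terminal alkyne: C8 is the end carbon with its hydrogen, and C6 carries the cyano group.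

Which end goes where? The product answers that as drawn: C9 binds C8, the carbon with the hydrogen, and N7 binds C6, the carbon with the cyano group. Walk around the product ring: N7, N1, C9, C8, C6, and back to N7, which makes a pyrazole ring of five atoms. So the methyl-bearing nitrogen is bonded to the cyano-bearing carbon, and C8 lies between the two substituted carbons C9 and C6. The product as drawn has no formal charges on N7 or N1. Both new bonds belong to the same step, and at the saddle point the reacting atoms form a ring of five atoms. How high is the barrier for this step?

No structure was relaxed in a solvent: each number there rests on single points at the gas-phase geometries and is set against the gas phase; energies are electronic, at B3LYP-D3(BJ)/def2-SVP, the barrier counted from the complex of the two partners; 0.5 kcal/mol or less counts as about the same. The calculation finds a barrier of 3.6 kcal/mol in the gas phase. The aryl ring stays bonded to C9 in the product. The conductor-like model lowers the barrier by 0.9 kcal/mol in acetonitrile and lowers it by 0.4 kcal/mol in toluene: the second counts as about the same as in the gas phase. The cyano group stays bonded to C6 in the product. SMD lowers the barrier by 0.8 kcal/mol in acetonitrile and lowers it by 0.1 kcal/mol in toluene: the second counts as about the same as in the gas phase. The conductor-like model and SMD lie within 0.5 kcal/mol of each other in the barrier, for each solvent. The charges are IAO charges. The labelled atoms are, as drawn, the chain atoms N7, N1 and C9 and the alkyne carbons C6 and C8; at them C9-C8 and N7-C6 form, and N1-N7, C9-N1 and C8-C6 change in bond order. Signs aside, the labelled atoms bear 0.13 e less charge at the transition state than at the reactant end of the path. Of every 100 steps computed alike whose labelled atoms bear over 0.10 e less charge, signs aside, at the transition state, acetonitrile in the conductor-like model lowers the barrier in 31, leaves it about the same in 36 and raises it in 33: this step is one of the 31 with the lower barrier; in SMD acetonitrile lowers this step's barrier.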